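Two molecules go in and one comes out: `[CH2:1]=[CH2:7].C=[C:5]=[N:8][C:3](=C)C>>C=[C:5]([N:8]1[CH2:1][CH2:7]1)[C:3](=C)C`. The forecaster thought first that this drawing bundled two events into one elementary act.

What exactly has to change? On the left, N8 is double-bonded to C5, C5 is double-bonded to a terminal methylene, and N8 also carries C3, which bears a methylene and a methyl group. On the right, C3 is bonded to C5, and N8 is bonded to both C1 and C7. Three bonds form, C5-C3, C1-N8 and C7-N8, and one breaks, N8-C3. N8-C5 drops to a single bond, and so does C7-C1. The product holds a three-membered ring with one nitrogen in it. Partner A is `C=[C:5]=[N:8][C:3](=C)C`, which bears C3, C5 and N8, and partner B is `[CH2:1]=[CH2:7]`, which bears C1 and C7.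

What could be reasoned from the structures alone? The forecaster reasoned that the group on N8 would shift to C5 and leave N8 electron-deficient. It pictured the pi bond of partner B intercepting that nitrogen in the same transition state. The forecaster judged that changing all these bonds while a cumulene reorganised would be intrinsically costly. The forecaster concluded that the barrier would reflect that cost. The forecaster expected C1-N8 to be still long at the transition state because N8 would be only partly electron-deficient until the group had moved. It expected N8-C3 to be stretched and still unsevered at that point because the group should still span N8 and C5. It reasoned that bond breaking and bond making would be equally advanced there. The forecaster concluded that the transition state would stand in the middle of the path.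

What has to be known first is the height of the climb. The convention comes before the number: what follows is electronic energy at M06-2X/def2-TZVP on geometries from B3LYP-D3(BJ)/def2-SVP in the gas phase wherever nothing else is named, with each barrier counted from the separated molecules. Keeping the structures of the saddle point and of the minima on both sides as B3LYP-D3(BJ)/def2-SVP gave them, the barrier in electronic energy above the separated molecules in the gas phase is 59.9 kcal/mol at B3LYP-D3(BJ)/def2-SVP, 59.9 kcal/mol at ωB97M-V/def2-TZVP and 62.2 kcal/mol at M06-2X/def2-TZVP. The blind forecast of 38.0 kcal/mol for the barrier in electronic energy above the separated molecules at M06-2X/def2-TZVP//B3LYP-D3(BJ)/def2-SVP in the gas phase was 24.2 kcal/mol too low.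

Where does that energy go? The next thing to ask is what each molecule pays to reach its shape at the saddle point. On one side stands 64.8 kcal/mol of electronic energy to distort partner A into its transition-state shape at B3LYP-D3(BJ)/def2-SVP in the gas phase. On the other side stands 0.1 kcal/mol of electronic energy to distort partner B into its transition-state shape at B3LYP-D3(BJ)/def2-SVP in the gas phase. And once both are distorted, what do they get from each other? Their contact is worth an electronic interaction energy of -5.1 kcal/mol between the two distorted partners at the transition state at B3LYP-D3(BJ)/def2-SVP in the gas phase.

Which pair of frontier orbitals lies closer? The gap from the HOMO of partner A to the LUMO of partner B at B3LYP-D3(BJ)/def2-SVP, 6.4 eV, and the gap from the HOMO of partner B to the LUMO of partner A at B3LYP-D3(BJ)/def2-SVP, 6.5 eV, are about the same. Does charge move between the two molecules? That question needs a definition: charges are IAO charges and bond orders are Wiberg bond orders in the IAO basis, at B3LYP-D3(BJ)/def2-SVP. In these terms, partner A has taken up 0.13 e of charge at the transition state, and partner B has given up 0.13 e of charge at the transition state.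

Now the shape of the saddle point, bond by bond. The breaking bond starts from N8-C3 at 1.41 Å at the reactant end of the path, and the saddle point has N8-C3 at 1.92 Å at the transition state. The forecast of 1.85 Å for N8-C3 was 0.07 Å too short, which counts as a hit.

Of the two ring bonds, take C1-N8. The product value is C1-N8 at 1.45 Å at the product end of the path, and the saddle point has C1-N8 at 2.41 Å at the transition state. The forecast of 2.25 Å for C1-N8 was 0.16 Å too short.

And the other ring bond? C1-N8 at the transition state, 2.41 Å, is shorter than C7-N8, 2.53 Å. In bond order, the bond order of C7-N8 at the transition state, 0.13, and that of C1-N8, 0.14, are about the same.

One new bond remains to inspect, the carbon-carbon bond to C5. The saddle point has C5-C3 at 1.55 Å at the transition state, and the product has C5-C3 at 1.49 Å at the product end of the path.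

What has become of the two double bonds of the drawing? The saddle point carries N8-C5 with a bond order of 1.51 at the transition state and C7-C1 with a bond order of 1.84.

How far has each bond travelled on its own scale? For the carbon-carbon bond and the breaking bond, C5-C3 has covered 77% of the way to its product bond order, and N8-C3 has covered 69% of the way to its product bond order. For the ring bonds, C1-N8 has covered 14% of the way to its product bond order, and C7-N8 has covered 13% of the way to its product bond order. Averaged over all the forming bonds, bond making lags behind bond breaking, against the forecaster's guess that they would be equally advanced. On average the four forming and breaking bonds stand at 43% of their change in bond order, and the calculation adds a synchronicity of 0.54 at the transition state.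

Where, then, does the saddle point stand on the path? The blind forecast that the transition state would be central holds: the saddle point is central.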